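What does "the barrier" mean for this step, and how high is it: `COC(=O)[C@@]1(F)C[C@H:5]2[C:3](=O)[O:4][C@@H:6]1[CH:8]=[CH:9]2>>O=[C:3]=[O:4].COC(=O)[C@@]1(F)C[CH:5]=[CH:9][CH:8]=[CH:6]1`?

Start with the drawing. C3 is a carbonyl carbon, O4 is the ring oxygen bonded to it, and the two span a lactone bridge between C5 and C6. C6 sits next to the ring carbon that carries the fluorine and the methyl ester group. C5 sits next to a methylene group. C8 and C9 share the double bond, with C8 attached to C6 and C9 attached to C5. The carbon ring of the reactant has six members.

Now compare the two sides. C5-C3 and C6-O4 break, so the bridge leaves as carbon dioxide, and O4-C3 rises to a double bond. In the ring, C5-C9 and C8-C6 each rise to a double bond, while C9-C8 drops to a single bond.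

The step drawn here, read from left to right, is a retro-Diels-Alder loss of carbon dioxide from the bicyclic adduct of a 2-pyrone and an alkene.

The forecaster pictured the two bridge bonds breaking in one concerted event. It reasoned that the stability of the leaving carbon dioxide and the conjugation of the new diene should drive the step. The forecaster judged that the product side should lie lower in electronic energy because these gains should outweigh the sigma bonds lost.

Now we need a convention for the energies: unless the sentence names something else, read every energy as electronic energy at ωB97M-V/def2-TZVP on geometries from B3LYP-D3(BJ)/def2-SVP in the gas phase and every barrier as measured from the reactant at its lowest located minimum. On that footing, the saddle point stands at a barrier that comes to 38.7 kcal/mol in electronic energy above the reactant at its lowest located minimum at ωB97M-V/def2-TZVP//B3LYP-D3(BJ)/def2-SVP in the gas phase. The blind forecast of 30.0 kcal/mol for the barrier in electronic energy above the reactant at its lowest located minimum at ωB97M-V/def2-TZVP//B3LYP-D3(BJ)/def2-SVP in the gas phase turned out 8.7 kcal/mol too low.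

Next comes the starting point of the count. The reactant here is one molecule, so there are no partners to separate on the reactant side. The minimum at the reactant end of the path is a starting point of its own. Counting from there, the calculation reports a barrier that comes to 38.7 kcal/mol in electronic energy above the minimum at the reactant end of the path at ωB97M-V/def2-TZVP//B3LYP-D3(BJ)/def2-SVP in the gas phase.

Then there is the level of theory, which is a separate choice from the zero. One set of structures, the saddle point and the minima on both sides as optimised at B3LYP-D3(BJ)/def2-SVP, gives a barrier in electronic energy above the reactant at its lowest located minimum in the gas phase of 31.9 kcal/mol at B3LYP-D3(BJ)/def2-SVP, 39.0 kcal/mol at M06-2X/6-311+G(d,p), 35.5 kcal/mol at PBE0-D3(BJ)/def2-TZVP, 36.1 kcal/mol at ωB97X-D/6-311+G(d,p) and 38.7 kcal/mol at ωB97M-V/def2-TZVP. It helps to take the shifts one at a time. With B3LYP-D3(BJ)/def2-SVP as the reference, PBE0-D3(BJ)/def2-TZVP//B3LYP-D3(BJ)/def2-SVP gives a barrier, counted from the reactant at its lowest located minimum, that is 3.6 kcal/mol higher, in electronic energy in the gas phase. In the same way, with B3LYP-D3(BJ)/def2-SVP as the reference, ωB97X-D/6-311+G(d,p)//B3LYP-D3(BJ)/def2-SVP gives a barrier, counted from the reactant at its lowest located minimum, that is 4.2 kcal/mol higher, in electronic energy in the gas phase. The third comparison runs alike: with B3LYP-D3(BJ)/def2-SVP as the reference, M06-2X/6-311+G(d,p)//B3LYP-D3(BJ)/def2-SVP gives a barrier, counted from the reactant at its lowest located minimum, that is 7.1 kcal/mol higher, in electronic energy in the gas phase.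

Finally, where does the step lead? The path closes on a reaction energy of -7.5 kcal/mol in electronic energy between the minima at the two ends of the path at ωB97M-V/def2-TZVP//B3LYP-D3(BJ)/def2-SVP in the gas phase. The geometry's own level has a reaction energy of -10.7 kcal/mol in electronic energy between the minima at the two ends of the path at B3LYP-D3(BJ)/def2-SVP in the gas phase. The two products, once apart, come to a reaction energy of -3.2 kcal/mol in electronic energy between the separate, relaxed molecules of the two sides at ωB97M-V/def2-TZVP//B3LYP-D3(BJ)/def2-SVP in the gas phase. The blind forecast of -15.0 kcal/mol for the reaction energy in electronic energy between the separate, relaxed molecules of the two sides at ωB97M-V/def2-TZVP//B3LYP-D3(BJ)/def2-SVP in the gas phase turned out 11.8 kcal/mol too low.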